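Looking at `COCc1cccc[n:7]1.C[CH2:9][Cl:6]>>COCc1cccc[n+:7]1[CH2:9]C.[Cl-:6]`, the forecaster reasoned that N7 would reach C9 from the side opposite the chlorine. The step drawn here, read from left to right, is a Menshutkin-type alkylation of an azine at nitrogen by an alkyl halide. Partner A is `COCc1cccc[n:7]1`, which bears N7, and partner B is `C[CH2:9][Cl:6]`, which bears Cl6 and C9. On the left stand two neutral molecules; on the right stand a cation with a formal plus charge on N7 and a chloride anion. The bond N7-C9 forms and the bond C9-Cl6 breaks in the same step as drawn. C9 is a methylene carbon that carries one methyl group, and the methoxymethyl group sits on the ring carbon next to N7.

The forecaster reasoned that charge arising from two neutral molecules would push the barrier up. It reasoned that the methyl group on C9 would add to the cost of reaching that carbon. The forecaster thought the methoxymethyl group would leave the nucleophilic strength of N7 almost unchanged, and that it would still cost something as the ethyl group came in beside the lone pair. For the transition state the forecaster pictured the forming N7-C9 bond stretched beyond its final length and the breaking C9-Cl6 bond lengthened as well. It reasoned that bond making and bond breaking would be comparably advanced, and it expected a central transition state. The forecaster concluded with a single figure for the barrier and a single length for each of the two bonds.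

Now for what the calculation makes of the step. The path runs in one stage. The two end points of that path carry a C9-Cl6 distance of 1.84 Å at the reactant end of the path and an N7-C9 distance of 1.49 Å at the product end of the path. Between them lies the transition state, with an N7-C9 distance of 2.23 Å at the transition state. The forecast of 2.05 Å for N7-C9 is 0.18 Å shorter than the calculated value. The same structure has a C9-Cl6 distance of 2.37 Å. The forecast of 2.38 Å for C9-Cl6 is 0.01 Å longer than the calculated value and counts as a hit. The attack on C9 comes in with an angle N7-C9-Cl6 of 162° at the transition state.

How far have the two bonds come? By bond order is meant the Wiberg bond order in the IAO basis, by charge the IAO charge, at B3LYP-D3(BJ)/ma-def2-SVP (with p functions on hydrogen). On that scale the optimised structure has a bond order of 0.30 for N7-C9 at the transition state and a bond order of 0.45 for C9-Cl6. N7-C9 has made 31% of its change in bond order, and C9-Cl6 has made 53% of its change in bond order. By this measure bond breaking is ahead of bond making, whereas the forecaster expected the two to be comparably advanced. On average the two forming and breaking bonds stand at 42% of their change in bond order. On the position of the transition state, the blind forecast that the transition state would be central holds: the transition state is central. The two partners also trade charge: partner A has given up 0.23 e of charge at the transition state, and partner B has taken up 0.23 e of charge at the transition state.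

The separate partners have orbitals to compare. Partner A has the HOMO of partner A at -7.2 eV at B3LYP-D3(BJ)/ma-def2-SVP (with p functions on hydrogen) and the LUMO of partner A at -1.2 eV at B3LYP-D3(BJ)/ma-def2-SVP (with p functions on hydrogen). Partner B has the HOMO of partner B at -8.3 eV at B3LYP-D3(BJ)/ma-def2-SVP (with p functions on hydrogen) and the LUMO of partner B at 0.1 eV at B3LYP-D3(BJ)/ma-def2-SVP (with p functions on hydrogen). Across the pair, the gap from the HOMO of partner A to the LUMO of partner B at B3LYP-D3(BJ)/ma-def2-SVP (with p functions on hydrogen), 7.3 eV, and the gap from the HOMO of partner B to the LUMO of partner A at B3LYP-D3(BJ)/ma-def2-SVP (with p functions on hydrogen), 7.1 eV, are about the same.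

How much does the step cost in energy? Energies are given in enthalpy at PBE0-D3(BJ)/def2-TZVP//B3LYP-D3(BJ)/ma-def2-SVP (with p functions on hydrogen) in a conductor-like polarizable continuum model of acetonitrile, unless something else is named, and a barrier is counted from the separated molecules; the geometries were optimised in that medium too. From one side to the other, the step comes with a -8.7 kcal/mol reaction energy in enthalpy between the separate, relaxed molecules of the two sides at PBE0-D3(BJ)/def2-TZVP//B3LYP-D3(BJ)/ma-def2-SVP (with p functions on hydrogen) in a conductor-like polarizable continuum model of acetonitrile. The climb splits into the work of deforming each partner and the interaction between the deformed pair. The electronic distortion energy of partner B at B3LYP-D3(BJ)/ma-def2-SVP (with p functions on hydrogen) in a conductor-like polarizable continuum model of acetonitrile, 22.0 kcal/mol, is larger than that of partner A, 0.2 kcal/mol. The 0.2 kcal/mol of electronic energy to distort partner A, the 22.0 kcal/mol of electronic energy to distort partner B and the electronic interaction energy of -9.1 kcal/mol between them add up to the barrier of 13.1 kcal/mol in electronic energy above the separated molecules at B3LYP-D3(BJ)/ma-def2-SVP (with p functions on hydrogen) in a conductor-like polarizable continuum model of acetonitrile. For the climb in enthalpy, the calculation arrives at a barrier of 20.2 kcal/mol in enthalpy above the separated molecules at PBE0-D3(BJ)/def2-TZVP//B3LYP-D3(BJ)/ma-def2-SVP (with p functions on hydrogen) in a conductor-like polarizable continuum model of acetonitrile. The blind forecast of 29.5 kcal/mol for the barrier in enthalpy above the separated molecules at PBE0-D3(BJ)/def2-TZVP//B3LYP-D3(BJ)/ma-def2-SVP (with p functions on hydrogen) in a conductor-like polarizable continuum model of acetonitrile lies 9.3 kcal/mol over the calculated value.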